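`N#C[C@H:4]1[C:7](=O)[CH:6]=[C:5]1C=O`

A cyano group on C4, a formyl group on C5 and a ring carbonyl group at C7 stand on the reacting atoms of `N#C[C@H:4]1[C:7](=O)[CH:6]=[C:5]1C=O>>N#C/[CH:4]=[C:5](\C=O)[CH:6]=[C:7]=O`. The step drawn here, read from left to right, is an electrocyclic ring opening of a cyclobutenone to a vinylketene. The reactant has a four-membered ring of the carbons C4, C5, C6 and C7. C4 is the one stereocentre drawn: it bears a hydrogen and the cyano group, and its two ring bonds run to C5 and C7. C7 is the ketone carbon of the ring, with a doubly bonded oxygen, and it links C4 to C6. C6 bears a hydrogen and is joined to C5 by the ring double bond. C5 carries the formyl group on that same double bond. The ring thus holds two carbonyl-bearing positions, C7 and C5, on either side of C6, and the carbon with the cyano group lies between them on the other side of the ring. One bond breaks: C7-C4, the ring bond between the ketone carbon and the cyano-bearing carbon, and the ring is lost with it. No new sigma framework bond forms in the step. C7-C6 rises to a double bond, C5-C4 rises to a double bond, and C6-C5 drops to a single bond. The product is an open chain whose new feature at one end is the ketene unit of C6, C7 and the oxygen, with a hydrogen on C6. At the other end lies the new C5-C4 double bond, drawn with the cyano group on C4 and the formyl group on C5 on the same side, and C4 is no longer a stereocentre. Both barriers are electronic energies in the gas phase, counted from the reactant at its lowest located minimum, on geometries from B3LYP-D3(BJ)/def2-SVP. At B3LYP-D3(BJ)/def2-SVP this step's barrier is 17.5 kcal/mol, at ωB97M-V/def2-TZVP 21.5 kcal/mol: a move by +4.0 kcal/mol. In its class, 578 steps computed alike, the same change comes to +3.4 kcal/mol in the median and to between +2.4 kcal/mol and +4.4 kcal/mol in eight of ten: this step lies inside that span. In eight of ten or more of these steps the class's median, added to the barrier at B3LYP-D3(BJ)/def2-SVP, gave the barrier at ωB97M-V/def2-TZVP to within 1.0 kcal/mol: on a next step of the class computed alike allow for that much. On this step itself 17.5 kcal/mol with the median added gives 20.9 kcal/mol, 0.6 kcal/mol from the 21.5 kcal/mol at ωB97M-V/def2-TZVP: within that allowance.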